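Let us begin at the board with what the forecaster could see: the structures, the bonds that change, the level and the medium. What it could not see is any number of the calculation. We write the reaction up as drawn: `C1CCC2(CC[C@@](C(=O)O)(C2)[C@@]([NH+:5]2CCCC2)(OCC(F)(F)F)[O-:1])CCC1.[nH:8]1cccc[c:10]1=[O:4]>>C1[C@]([C@]([OH:1])(OCC(F)(F)F)[N:5]2CCCC2)(CC2(CCCCCC2)C1)C(O)=O.[n:8]1[c:10](cccc1)[OH:4]`.

The change drawn is a proton relay by way of 2-pyridone which converts a zwitterionic tetrahedral adduct into the neutral form.

We read the drawing slowly. On the left stands the substrate, with a negative formal charge on O1 and a positive one on N5. Both atoms sit on the same carbon, and that carbon also bears the trifluoroethoxy group. N5 belongs to a five-membered ring and carries H5. Beside the substrate we draw the pyridone, with H8 on the ring nitrogen N8 and O4 doubly bonded to C10. On the right, O1 carries the former H8 and O4 carries the former H5, and both formal charges are gone. So O1-H8 and H5-O4 form, while N5-H5 and N8-H8 break.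

What barrier would one expect from these drawings? The forecaster reasoned that separated charges on atoms bonded to the same carbon would be very costly in the gas phase. It concluded that the substrate would be a high-energy and shallow species. The forecaster pictured a cyclic arrangement of the two partners that would be well preorganized. It expected little heavy-atom motion beyond a tightening of the ring. It also expected the loss of zero-point energy in the moving hydrogen stretches to reduce the electronic barrier further.

And what would one expect for the lengths at the saddle point? The forecaster expected H8 to be roughly shared between N8 and O1, somewhat nearer N8. It reasoned that H5 would move only modestly from N5, because O4 should become strongly basic only as the ring loses H8. N5-H5 should thus be stretched moderately.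

Now we turn to the calculation.

The origin of the energies and structures is OrbMol v2, which is a neural network potential.

The zero is the reactant-side minimum, with gas-phase free energy (low modes treated after Grimme, 298 K, 1 atm); at the reactant end the molecules form one complex.

How high is the barrier for the step as drawn? The computation finds a 3.1 kcal/mol barrier. The blind forecast of 3.0 kcal/mol for the barrier ended up 0.1 kcal/mol too low. The start is one located arrangement of the partners, in one conformer, which need not be the lowest.

Next we go through the bonds, one hydrogen at a time. Bond orders are of Wiberg's kind, taken from GFN2-xTB.

We look at O4 on the pyridone, where the saddle point has a bond order of 1.39 for O4-C10 at the saddle point and a bond order of 0.19 for H5-O4. The optimised structure has an H5-O4 separation of 1.50 Å at the transition state, and in the product we find H5-O4 at 1.00 Å in the path's last minimum.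

Now we take H8. The reactant has an N8-H8 length of 1.05 Å in the path's first minimum. For the saddle point we write down a bond order of 0.35 for N8-H8 in the transition state and a bond order of 0.51 for O1-H8. The computed geometry there has N8-H8 of length 1.37 Å at the transition state and an O1-H8 distance of 1.14 Å at the transition state. The guess of 1.25 Å for O1-H8 lay 0.11 Å too long. The product carries O1-H8 measuring 0.99 Å at the end of the path.

Then we come to H5 on N5. The reactant has N5-H5 measuring 1.04 Å at the reactant end of the path. At the saddle point we put up a bond order of 0.69 for N5-H5 in the transition state and an N5-H5 distance of 1.10 Å in the transition state. The forecast of 1.18 Å for N5-H5 turned out 0.08 Å too long. The potential was fitted to ωB97M-V with def2-TZVPD. A correction fitted to DFT on similar steps lowered the energy of the saddle point by three tenths of a kcal/mol.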